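`C[C:3](O)([OH:4])[C:6](C)(C)[C:7]#N`

Question: O4-C7, C6-C7 and C3-O4 are the bonds to be made or broken in `C[C:3](O)([OH:4])[C:6](C)(C)[C:7]#N>>C[C:3](O)=[C:6](C)C.N#[C:7][OH:4]`; what happens at each of them, what else changes, and what barrier does the step have?

The steps of one class all share one pattern of changing bonds between the same elements; in this step a carbon-oxygen bond forms, a carbon-carbon bond breaks, a carbon-oxygen bond breaks and a carbon-carbon single bond becomes a double bond; the members are steps that start from one molecule, taken from two public data sets and computed anew. Membership goes by the changing bonds and by which of them share an atom, not by what else the molecule bears; the largest member has 10 non-hydrogen atoms.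

The reactant `C[C:3](O)([OH:4])[C:6](C)(C)[C:7]#N` is one neutral molecule. C3 carries a methyl group and two hydroxyl groups, and O4 is the oxygen of one of these hydroxyl groups. C3 is also bonded to C6, a quaternary carbon that carries two methyl groups and the cyano group, whose carbon is C7. C6-C7 breaks, and the cyano group parts from C6. C3-O4 breaks, and C3 loses that hydroxyl group. O4-C7 forms, joining the same oxygen to the cyano carbon, and this new bond makes the product `N#[C:7][OH:4]`, in which C7 bears the hydroxyl group and its nitrogen. C3-C6 rises to a double bond, and this new double bond makes the enol `C[C:6](C)=[C:3](C)O`, in which C3 bears a methyl group and the remaining hydroxyl group and C6 bears its two methyl groups. One reactant thus gives two products. At the saddle point the reacting atoms C3, O4, C7 and C6 form a ring of four atoms.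

In this class one molecule passes through the saddle point; its barriers here are measured from the minimum at the reactant end of the path, at B3LYP-D3(BJ)/def2-SVP, on that level's own geometries and harmonic frequencies, the gas ideal at 1 atm, 298.15 K. The Gibbs free energy of activation is the electronic barrier plus the changes in zero-point energy and thermal enthalpy, plus the entropy term, which is minus the temperature times the change in entropy. This step has an electronic barrier of 70.6 kcal/mol; in free energy it stands at 68.5 kcal/mol: a correction of -2.1 kcal/mol. Counted over 325 of the class's steps, the correction has a median of -2.8 kcal/mol; the middle four fifths reach from -4.6 kcal/mol to -1.5 kcal/mol; the step told here lies inside that range. For a further step of the class: its electronic barrier less 2.8 kcal/mol, margin 1.8 kcal/mol: enough in at least four of five counted steps. 70.6 kcal/mol less 2.8 kcal/mol leaves 67.8 kcal/mol; computed: 68.5 kcal/mol; the gap, 0.7 kcal/mol, lies inside the margin.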